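`C/[N:7]=[C:2](\C)[O:8][C:5](=O)C1CC1>>C[N:7]([C:2](C)=[O:8])[C:5](=O)C1CC1`

`COc1ccc([C:5](=O)[O:8]/[C:2](C)=[N:7]/C)cc1>>COc1ccc([C:5](=O)[N:7](C)[C:2](C)=[O:8])cc1`

One class holds both reactions shown: taken from left to right as drawn, either one is a Mumm rearrangement.

The single change between the two structures is the group on C5: a three-membered carbon ring in the cyclopropyl member, a six-membered aromatic ring bearing a methoxy group in the 4-methoxyphenyl member. On the left-hand side of each reaction stands one molecule in which C2 carries a methyl group, a double bond to N7 and a single bond to O8. N7 carries a methyl group of its own, and O8 links C2 to the carbonyl carbon C5. On the right-hand side stands one molecule again, an isomer of the left-hand one: an imide, in which N7 is bonded to C2 and to C5, and each of these two carbons is a carbonyl carbon. The description of the bonds is the same for both reactions. N7-C5 forms, a bond the left-hand side does not have, and O8-C5 breaks. C2-O8 rises to a double bond, and C2-N7 drops to a single bond. The changed group is bonded directly to C5 on each side, and C5 is an atom whose bonds change: its partner is O8 on the left-hand side and N7 on the right-hand side. In the 4-methoxyphenyl member, the ring carbon that carries the methoxy group lies four bonds from C5.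

Lower means more negative or less positive, and a lower member is named only where the two differ by more than 1.0 kcal/mol; the structures of reactants and products were optimised once, in the gas phase, and both media use them; the level B3LYP-D3(BJ)/def2-SVP and electronic energy are common to the four reaction energies; right-hand side less left-hand side, taken between the reactant and the product, each at its lowest located minimum: that is either member's reaction energy. The cyclopropyl member's reaction energy in the gas phase amounts to -18.6 kcal/mol, the 4-methoxyphenyl member's to -15.8 kcal/mol; the difference comes to 2.8 kcal/mol, and the lower value belongs to the cyclopropyl member. For the reaction energy in a conductor-like polarizable continuum model of acetonitrile the calculation returns -18.4 kcal/mol for the cyclopropyl member and -16.3 kcal/mol for the 4-methoxyphenyl member: a difference of 2.1 kcal/mol, and the cyclopropyl member lies lower. Subtracting the cyclopropyl member's reaction energy from the 4-methoxyphenyl member's gives the energy of a formal exchange: the 4-methoxyphenyl member's reaction forwards, the cyclopropyl member's backwards. Putting the conductor-like model of acetonitrile in place of the gas phase shifts the cyclopropyl member's reaction energy by +0.2 kcal/mol and the 4-methoxyphenyl member's by -0.5 kcal/mol; that takes the difference from +2.8 kcal/mol to +2.1 kcal/mol: a change of 0.7 kcal/mol. For this class the count runs over 141 pairs, which draw on 117 reactions: this change of medium shifts a reaction energy by 0.9 kcal/mol and the difference within a pair by 0.7 kcal/mol, median sizes; in eight pairs out of ten the difference changes by at most 1.1 kcal/mol; 100 pairs can be ranked in the gas phase, and in the conductor-like model of acetonitrile the ranking is unchanged in 96, reversed in none and lost, as too close, in 4; the pairs counted for the class include this pair. If a pair is a new one of this class, estimate the difference in the conductor-like model of acetonitrile by the one in the gas phase; eight times out of ten the two lie within 1.1 kcal/mol; in 96 of the 100 ranked pairs the lower member stays the same; one reaction energy alone shifts by 0.9 kcal/mol in the median, more than the 0.7 kcal/mol of a difference but short of double; agreement between the two settings is counted; the accuracy of the continuum model is a separate matter. This pair's own difference changes by 0.7 kcal/mol between the two settings, within the rule's 1.1 kcal/mol; the cyclopropyl member stays the lower member, in the gas phase and in the conductor-like model of acetonitrile.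

How often such an estimate holds was counted on some computed cases of the class; for further cases it may hold less often.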